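Look at which groups sit on the reacting atoms in this reaction: `C[CH2:7][OH:3].C/[N:2]=[CH:6]/c1ccoc1>>C[CH:7]=[O:3].C[NH:2][CH2:6]c1ccoc1`. As drawn, from left to right, this step is an uncatalysed transfer of two hydrogens from an alcohol to an imine. What is the alcohol? It is ethanol, `C[CH2:7][OH:3]`: C7 carries a methyl group, H7 and O3, and O3 carries H3. And the imine, `C/[N:2]=[CH:6]/c1ccoc1`? N2 carries a methyl group and is doubly bonded to C6, and C6 carries a furan ring, attached through a ring carbon that is not bonded to the ring oxygen. What do you find on the right? One product is acetaldehyde, `C[CH:7]=[O:3]`, and the other is an amine, `C[NH:2][CH2:6]c1ccoc1`, in which N2 carries the methyl group, the former H3 and C6, while C6 carries the furan ring and the former H7. Where does each hydrogen go? H7 passes from C7 to C6: H7-C7 breaks and H7-C6 forms. H3 passes from O3 to N2: O3-H3 breaks and H3-N2 forms. And the two bonds between the heavier atoms? C7-O3 rises to a double bond, and C6-N2 drops to a single bond. Both levels are run on one set of geometries, from B3LYP-D3(BJ)/def2-SVP; all energies are electronic energies in the gas phase; by reaction energy is meant the difference between the separate, relaxed molecules of the two sides. From B3LYP-D3(BJ)/def2-SVP to B3LYP-D3(BJ)/def2-TZVP this step's reaction energy goes from -2.2 kcal/mol to -0.7 kcal/mol; that is a shift of +1.5 kcal/mol. Among the 168 steps counted for this class, the median shift is +2.1 kcal/mol, with eight of ten between +1.2 kcal/mol and +3.2 kcal/mol; this step, one of those counted, lies inside that span. For a further step of this class, add 2.1 kcal/mol to its reaction energy at B3LYP-D3(BJ)/def2-SVP to estimate the one at B3LYP-D3(BJ)/def2-TZVP, give or take 1.1 kcal/mol (how far that span reaches from its median); the margin tells how well the one level can stand in for the other in this class, not how accurate either is. This step by the rule: -2.2 kcal/mol plus 2.1 kcal/mol comes to -0.1 kcal/mol; at B3LYP-D3(BJ)/def2-TZVP the calculation gives -0.7 kcal/mol; the two values lie 0.6 kcal/mol apart, inside the margin.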